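`Br[C:3]#[N+:8][O-:7].CC(=O)[C:6]1=[CH:5]C(=O)C=CC1=O`

Two bonds have to be made, C3-C5 and O7-C6, and none has to be broken outright, in this reaction: `Br[C:3]#[N+:8][O-:7].CC(=O)[C:6]1=[CH:5]C(=O)C=CC1=O>>CC(=O)[C@:6]12C(=O)C=CC(=O)[C@H:5]1[C:3](Br)=[N:8][O:7]2`. As drawn, from left to right, this step is a 1,3-dipolar cycloaddition of a nitrile oxide to an alkene.

The left-hand partner is a small molecule, bromonitrile oxide: a chain of bromine, C3, N8 and O7, with C3 and N8 drawn joined by a triple bond, a formal plus charge on N8 and a formal minus charge on O7. Bromine is the one substituent, and it sits on C3, the carbon that has to find C5. The other partner is an acetyl-substituted benzoquinone, a six-membered carbon ring with two ketone carbonyls set opposite each other and two ring double bonds. One of those double bonds, C5-C6, is the one that reacts. C6 carries the acetyl group and is also bonded to one ring carbonyl carbon; C5 carries a hydrogen and is bonded to the other ring carbonyl carbon. The ring's other double bond, the one with two hydrogens, stays untouched as drawn. Reading the atom pairing off the labels, the carbon end of the oxide goes to the hydrogen-bearing alkene carbon, and the oxygen end goes to the acetyl-bearing one. C5-C6 drops to a single bond, and C3-N8 is drawn double in the product. What is new in the product is a five-membered ring of C3, N8, O7, C6 and C5, fused to the six-membered ring along C5-C6, with the formal charges gone; C3 keeps its bromine, C6 now bears O7 beside the acetyl group, and C5 bears C3 and keeps its hydrogen.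

On geometries from B3LYP-D3(BJ)/def2-SVP throughout: electronic energies in the gas phase, with barriers from the complex of the two partners. The two molecules first bind to a complex that lies 9.6 kcal/mol below them at B3LYP-D3(BJ)/def2-SVP; the saddle point lies above that complex and 1.9 kcal/mol below the separated molecules: hence the barriers here count from the complex. Keep basis-set superposition in mind: with a double-zeta basis, partners that sit close use each other's basis functions, so the complex and the saddle point both come out a few kcal/mol too low relative to the separated molecules. The barrier of this step: 7.7 kcal/mol at B3LYP-D3(BJ)/def2-SVP; 10.9 kcal/mol at ωB97M-V/def2-TZVP; the move, +3.2 kcal/mol. The 1,474 steps of its class computed alike show +2.7 kcal/mol in the median for that change, eight of ten between +1.7 kcal/mol and +3.5 kcal/mol: this step lies inside that span. A next step of this class computed alike: its barrier at B3LYP-D3(BJ)/def2-SVP plus the class's median, give or take 1.0 kcal/mol, is what to expect at ωB97M-V/def2-TZVP: it held in eight of ten or more of these steps. On this step itself 7.7 kcal/mol with the median added gives 10.4 kcal/mol, 0.5 kcal/mol from the 10.9 kcal/mol at ωB97M-V/def2-TZVP: within that allowance; with nothing added the two barriers lie 3.2 kcal/mol apart; this step is itself among the 1,474 steps counted.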